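`O=c1o[cH:8][c:7](-c2ccccc2)[cH:4][cH:3]1.C[C:6]#[CH:5]>>C[C:6]1=[CH:5][C@H:3]2C(=O)O[C@@H:8]1[C:7](c1ccccc1)=[CH:4]2`

`O=c1o[cH:8][c:7](-c2ccccc2)[cH:4][cH:3]1.[CH:5]#[CH:6]>>O=C1O[C@H:8]2[C:7](c3ccccc3)=[CH:4][C@@H:3]1[CH:5]=[CH:6]2`

One class holds both reactions shown: taken from left to right as drawn, either one is a Diels-Alder reaction of a 2-pyrone with an alkyne.

The methyl member and the hydrogen member differ at one place: C6 of the alkyne bears a methyl group in the methyl member and a hydrogen atom in the hydrogen member. On the left-hand side of each reaction stand two separate molecules, a pyrone and an alkyne. The pyrone is a six-membered ring of five carbon atoms and one oxygen atom: a carbonyl carbon lies between that oxygen and C3, and the ring runs on through C4, C7 and C8 back to the oxygen, with a phenyl group on C7. The alkyne is the unit C5-C6, with a hydrogen atom on C5. On the right-hand side of each reaction stands one molecule, a bicyclic lactone with C3 and C8 as its bridgeheads. Its new bonds are C3-C5 and C8-C6, and through them the two-carbon unit C5-C6 spans C3 and C8. No link between two atoms is gone. C3-C4 drops to a single bond, C7-C8 drops to a single bond, and C4-C7 rises to a double bond. C5-C6, a triple bond on the left-hand side, is a double bond on the right-hand side. The changed group stands on C6 on both sides: directly on an atom whose bonds change, and on the right-hand side on the carbon joined to C8 by a new bond.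

Both reaction energies are defined alike: the difference between the separate, relaxed molecules of the two sides, with the left-hand side subtracted; only the kind of energy changes; level and medium stay B3LYP-D3(BJ)/def2-SVP and the gas phase; lower means more negative or less positive, and a lower member is named only where the two differ by more than 1.0 kcal/mol; the same structures, optimised at B3LYP-D3(BJ)/def2-SVP, are used for both kinds of energy, and the harmonic frequencies come from that level; the conditions behind a free energy are an ideal gas at 1 atm for each molecule, and 298.15 K; two molecules end as one in both reactions: translation and rotation are given up for vibration, a loss of entropy that the free energy counts and the electronic energy does not. The methyl member has a reaction energy of -38.3 kcal/mol in electronic energy, the hydrogen member one of -40.3 kcal/mol: a difference of 2.0 kcal/mol, and the hydrogen member lies lower. In free energy the methyl member shows a reaction energy of -21.3 kcal/mol, the hydrogen member one of -24.2 kcal/mol, so that the hydrogen member lies 2.9 kcal/mol lower. On paper, the hydrogen member's reaction forwards and the methyl member's backwards add up to an exchange, whose energy is the hydrogen member's reaction energy less the methyl member's. Between electronic energy and free energy the shifts in reaction energy are +17.0 kcal/mol for the methyl member, +16.1 kcal/mol for the hydrogen member; the difference was -2.0 kcal/mol and becomes -2.9 kcal/mol: a change of 0.9 kcal/mol. The count for this class covers 533 pairs built from 315 reactions: signs aside, the median is 17.9 kcal/mol for a reaction energy's shift and 0.6 kcal/mol for a difference's change, and 1.9 kcal/mol bounds the change in eight pairs out of ten; 414 pairs can be ranked in electronic energy, and in free energy the ranking is unchanged in 359, reversed in 2 and lost, as too close, in 53; this pair is part of that count. Looking ahead to the next pair of this class, estimate the difference in free energy by the one in electronic energy; eight times out of ten the two lie within 1.9 kcal/mol; the lower member stays the lower in 359 of 414 pairs that can be ranked; single reaction energies are shifted at least twice as much, 17.9 kcal/mol against 0.6 kcal/mol in the median; the counts compare one setting with the other and give no verdict on the harmonic treatment. The rule, applied to this pair, misses by 0.9 kcal/mol, within the 1.9 kcal/mol allowed; the hydrogen member stays the lower member, in electronic energy and in free energy.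

How often such an estimate holds was counted on some computed cases of the class; for further cases it may hold less often.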